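I start from the drawing: `[CH2:3]=[CH:2][O-:5].O=C1C=CC(=O)[CH:9]=[C:8]1[F:1]>>O=C1C=CC([O-])=[CH:9][C@:8]1([CH2:3][CH:2]=[O:5])[F:1]`. C8 carries F1 and has a double bond to C9. C8 is also bonded to a ring carbonyl carbon. C9 is bonded to the other ring carbonyl carbon. In the other molecule, C3 is a methylene end with a double bond to C2, and C2 carries O5 with its formal negative charge. Partner A is `[CH2:3]=[CH:2][O-:5]`, which bears C2, C3 and O5, and partner B is `O=C1C=CC(=O)[C:8]([F:1])=[CH:9]1`, which bears F1, C8 and C9. The ring of partner B has six atoms and holds two carbonyl groups.

The step drawn here, read from left to right, is a Michael addition of an enolate or phenolate through carbon.

Now the bookkeeping. One bond forms: C3-C8. Nothing breaks as drawn. C3-C2 drops to a single bond. C2-O5 rises to a double bond. C8-C9 drops to a single bond. The bond from C9 to its neighbouring ring carbonyl carbon rises to a double bond, and that carbon's bond to oxygen drops to a single bond. In the product, the negative charge stands on the oxygen of the ring carbon next to C9. The fluorine stays on C8, so C8-F1 is drawn alike on both sides.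

That leaves me with questions. How long is the new bond at the transition state? How far has it come? What has happened to the bonds around it? Which partner gives electrons? What does the bending cost? How high is the barrier, and where does the step end? I take them one at a time.

Geometry comes next. The optimised path has C3-C8 measuring 2.21 Å at the transition state and C3-C8 measuring 1.52 Å at the product end of the path. To judge progress I fix the terms: the charges are IAO charges and the bond orders are of Wiberg's kind, in the IAO basis. The new bond stands at a bond order of 0.31 for C3-C8 at the transition state, and C3-C8 has covered 27% of the way to its product bond order. This is an early transition state.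

Now the neighbours. On partner A I find a bond order of 1.60 for C2-O5 at the transition state and a bond order of 1.29 for C3-C2. On partner B I find a bond order of 1.43 for C8-C9 and a bond order of 0.91 for C8-F1.

Which way does the charge go? Partner A has given up 0.66 e of charge at the transition state, and partner B has taken up 0.66 e of charge at the transition state.

Now I need energies, and the convention comes here: barriers are counted from the separated molecules; the geometries were optimised in that medium too; unless something else is named they are given in enthalpy, in a conductor-like polarizable continuum model of dimethyl sulfoxide, at B3LYP-D3(BJ)/ma-def2-SVP (with p functions on hydrogen). How high is the barrier? The calculation gives a barrier in enthalpy above the separated molecules at B3LYP-D3(BJ)/ma-def2-SVP (with p functions on hydrogen) in a conductor-like polarizable continuum model of dimethyl sulfoxide that comes to -12.4 kcal/mol. The same path also has a barrier in enthalpy above the complex of the two partners at B3LYP-D3(BJ)/ma-def2-SVP (with p functions on hydrogen) in a conductor-like polarizable continuum model of dimethyl sulfoxide that comes to 1.5 kcal/mol. Keep basis-set superposition in mind: with a double-zeta basis, partners that sit close use each other's basis functions, so the complex and the saddle point both come out a few kcal/mol too low relative to the separated molecules.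

What does it cost to bend each partner into shape? The electronic distortion energy of partner B at B3LYP-D3(BJ)/ma-def2-SVP (with p functions on hydrogen) in a conductor-like polarizable continuum model of dimethyl sulfoxide, 8.4 kcal/mol, is larger than that of partner A, 3.7 kcal/mol. Against that cost stands an electronic interaction energy of -25.5 kcal/mol between the two distorted partners at the transition state at B3LYP-D3(BJ)/ma-def2-SVP (with p functions on hydrogen) in a conductor-like polarizable continuum model of dimethyl sulfoxide.

Where does the step end? It ends with a -28.7 kcal/mol reaction energy in enthalpy between the separate, relaxed molecules of the two sides at B3LYP-D3(BJ)/ma-def2-SVP (with p functions on hydrogen) in a conductor-like polarizable continuum model of dimethyl sulfoxide.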